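Bonds to break, read off `O=[c:7]1[o:2][c:8](-c2ccc(C(F)(F)F)s2)[n:5][s:4]1>>O=[C:7]=[O:2].FC(F)(F)c1ccc([C:8]#[N+:5][S-:4])s1`: C8-O2 and S4-C7. Bonds to make between atoms that were apart on the left: none, as drawn.

As drawn, from left to right, this step is a loss of carbon dioxide from a 1,3,4-oxathiazol-2-one to a nitrile sulfide.

The reactant holds two five-membered rings, the oxathiazolone and a thiophene, joined by one single bond. Note for later, the oxathiazolone first. C7 is its carbonyl carbon, carrying the exocyclic oxygen, with O2 and S4 as ring neighbours. C8 is bonded to O2 and N5, and its third partner is a thiophene carbon next to the thiophene sulfur. The other carbon next to that sulfur carries the trifluoromethyl group. Written with localised bonds, the ring has a double bond at C8-N5 and a single bond at C7-O2.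

The right side has two separate molecules. One is carbon dioxide, `O=[C:7]=[O:2]`, built from C7, O2 and the old carbonyl oxygen. C7-O2 rises to a double bond, and C7 now has just those two oxygens as neighbours. The other is the nitrile sulfide, `FC(F)(F)c1ccc([C:8]#[N+:5][S-:4])s1`, an open chain hanging off the thiophene: ring carbon, then C8, then N5, then S4. C8-N5 is drawn as a triple bond here. N5 carries a formal positive charge, and S4 is the terminal atom with a formal negative charge. Neither product has any atom of the old five-membered ring left in a ring.

A reaction energy is the difference between the separate, relaxed molecules of the two sides; electronic energies in the gas phase are used throughout; both levels are run on one set of geometries, from B3LYP-D3(BJ)/def2-SVP.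

The reaction energy of this step is 13.5 kcal/mol at B3LYP-D3(BJ)/def2-SVP, 11.3 kcal/mol at B3LYP-D3(BJ)/def2-TZVP; that is a shift of -2.2 kcal/mol.

Among the 261 steps counted for this class, the shift has a median of -2.9 kcal/mol, eight of ten from -3.2 kcal/mol to -2.2 kcal/mol; this step is among those counted and lies at the upper end of that span.

For a further step of this class, take 2.9 kcal/mol off its reaction energy at B3LYP-D3(BJ)/def2-SVP to estimate the one at B3LYP-D3(BJ)/def2-TZVP, give or take 0.7 kcal/mol (how far the span above reaches from its median); what the margin covers is the shift's spread among the counted steps, not the error of either level.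

Applied to this step, the rule turns 13.5 kcal/mol into 10.6 kcal/mol (less 2.9 kcal/mol), against 11.3 kcal/mol at B3LYP-D3(BJ)/def2-TZVP, 0.7 kcal/mol away, inside the margin. With the geometries unchanged, a better level, ωB97M-V/def2-TZVP, gives this step a reaction energy of +22.8 kcal/mol.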